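The propyl member: `CCC[C:3]([C-:1](C(F)(F)F)[N+:9](C)=[CH2:6])=[O:5]>>CCC[C:3]1=[C:1](C(F)(F)F)[N:9](C)[CH2:6][O:5]1`. The cyanomethyl member: `C[N+:9](=[CH2:6])[C-:1](C(F)(F)F)[C:3](CC#N)=[O:5]>>C[N:9]1[CH2:6][O:5][C:3](CC#N)=[C:1]1C(F)(F)F`. Taken from left to right as drawn, each of the two reactions is a ring closure of an acyl azomethine ylide to a 4-oxazoline.

The two structures differ at one place: the propyl group on C3 of the propyl member is a cyanomethyl group in the cyanomethyl member. On the left-hand side of each reaction stands the acyl azomethine ylide. C1 carries the formal negative charge and is bonded to N9, which carries the formal positive charge and a double bond to the methylene carbon C6. C3, joined to C1, is a carbonyl carbon with a double bond to O5. On the right-hand side stands a neutral five-membered ring. The ring holds C1, C3, O5, C6 and N9. The right-hand side has one bond that the left-hand side lacks: C6-O5, which closes the ring. C1-C3 rises to a double bond. C3-O5 drops to a single bond, and N9-C6 drops to a single bond. The changed group stands on C3 on both sides: on the carbonyl carbon on the left-hand side, and on a ring carbon of the new double bond on the right-hand side. C3 is itself an atom whose bonds change.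

Lower means more negative or less positive, and a lower member is named only where the two differ by more than 1.0 kcal/mol; the reaction energies compared are electronic ones, from the single level B3LYP-D3(BJ)/def2-SVP; a reaction energy is, for both members, the difference between the reactant and the product, each at its lowest located minimum, left-hand side subtracted from right-hand side; reactants and products keep their gas-phase structures, and the solvent model is applied to these in a single-point calculation. In the gas phase the reaction energy of the propyl member is -11.6 kcal/mol and that of the cyanomethyl member -7.8 kcal/mol; the two differ by 3.8 kcal/mol, with the propyl member the lower. In a conductor-like polarizable continuum model of acetonitrile the propyl member shows a reaction energy of -7.6 kcal/mol, the cyanomethyl member one of -4.1 kcal/mol; the propyl member's reaction energy is the lower of the two, by 3.5 kcal/mol. The difference, the cyanomethyl member's reaction energy less the propyl member's, is what a formal exchange would cost or give: the cyanomethyl member's reaction forwards together with the propyl member's backwards. Putting the conductor-like model of acetonitrile in place of the gas phase shifts the propyl member's reaction energy by +4.0 kcal/mol and the cyanomethyl member's by +3.7 kcal/mol; the difference reads +3.8 kcal/mol in the gas phase and +3.5 kcal/mol in the conductor-like model of acetonitrile and so changes by 0.3 kcal/mol. Within the class (30 counted pairs from 33 reactions), by size, reaction energies shift by 4.0 kcal/mol in the median and differences change by 0.6 kcal/mol; eight in ten differences change by no more than 0.7 kcal/mol; a lower member is named in the gas phase in 23 pairs; in the conductor-like model of acetonitrile that member stays lower in 21, gives way in none, and the call is too close in 2; this pair was itself counted for the class. For one more pair from the class, estimate the difference in the conductor-like model of acetonitrile by the one in the gas phase; eight times out of ten the two lie within 0.7 kcal/mol; the lower member stays the lower in 21 of 23 pairs that can be ranked; for a single reaction energy the median shift is 4.0 kcal/mol: at least twice a difference's 0.6 kcal/mol; the 0.7 kcal/mol reflects how the differences scatter, not how accurate the continuum model is. Held against that rule, this pair's difference changes by 0.3 kcal/mol, within the rule's 0.7 kcal/mol; the propyl member stays the lower member, in the gas phase and in the conductor-like model of acetonitrile.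

How often such an estimate holds was counted on some computed cases of the class; for further cases it may hold less often.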